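Read off `CC[C:3](C(=O)OC)=[N+:1]=[N-:7].FC(F)(F)[C:4]#[CH:6]>>CC[C@:3]1(C(=O)OC)[N:1]=[N:7][CH:6]=[C:4]1C(F)(F)F`, the bonds to be made are C3-C4 and N7-C6, each joining an end of one molecule to an end of the other.

As drawn, from left to right, this step is a 1,3-dipolar cycloaddition of a diazo compound to an alkyne.

What does the first molecule bring to the reacting atoms? In `CC[C:3](=[N+:1]=[N-:7])C(=O)OC`, C3 is the diazo carbon, double-bonded to N1, and N1 is double-bonded in turn to the end nitrogen N7. The formal positive charge stands on N1 and the formal negative charge on N7. Beyond N1, C3 carries an ethyl group and a methyl ester group.

What does the second molecule bring? In `[CH:6]#[C:4]C(F)(F)F`, C4 and C6 share a triple bond. C4 carries a trifluoromethyl group, and C6 carries a hydrogen.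

What is drawn on the far side of the arrow? In `CC[C@:3]1(C(=O)OC)[N:1]=[N:7][CH:6]=[C:4]1C(F)(F)F`, the atoms C3, N1, N7, C6 and C4 stand in a five-membered ring. C3 has four single bonds, to N1, C4, the ethyl group and the ester group, and it is drawn with one defined configuration. The product has neither of the two formal charges.

What happens to the bonds already present? The bond C3-N1 drops to a single bond. The triple bond C4-C6 becomes a double bond. Each stays in the ring, and the drawing marks no bond as breaking.

The structures are the gas-phase ones throughout, and a solvent model is laid on them in single-point calculations; a barrier is counted from the separated molecules; one level serves throughout, B3LYP-D3(BJ)/def2-SVP, and the energies are electronic.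

For this step a barrier of 9.9 kcal/mol in a conductor-like polarizable continuum model of acetonitrile stands beside one of 9.0 kcal/mol in the SMD (solvation model based on density) continuum model of acetonitrile: a change of -0.9 kcal/mol.

Among the steps counted for the class, 520 in all, the barrier shifts by a median of -0.8 kcal/mol, in eight of ten steps by -1.3 kcal/mol to -0.2 kcal/mol; this step belongs to those counted and lies within that span.

Where a further step of this class comes in, the barrier in the SMD model of acetonitrile is estimated as the one in the conductor-like model of acetonitrile less 0.8 kcal/mol; that estimate has a margin of 0.6 kcal/mol, the farthest that the span runs from its median; such a margin leaves each model's own error aside; the margin of this class is larger than half of its median shift (0.6 kcal/mol against 0.8 kcal/mol): in eight of ten counted steps the barrier shifts the same way, by -1.3 kcal/mol at one end and -0.2 kcal/mol at the other.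

Carried out on this step, the rule gives 9.9 kcal/mol less 0.8 kcal/mol, that is 9.1 kcal/mol, while the SMD model of acetonitrile gives 9.0 kcal/mol, and that leaves 0.1 kcal/mol, inside the margin; without the 0.8 kcal/mol of the rule the gap is 0.9 kcal/mol.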